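Exam question: trace the reaction `O=C(C(F)(F)F)[C:4](C(=O)C(F)(F)F)=[S+:8][O-:9].FC(F)(F)[C:7]#[CH:5]>>O=C(C(F)(F)F)[C:4]1(C(=O)C(F)(F)F)[S:8][O:9][C:7](C(F)(F)F)=[CH:5]1` along its path from the reactant end to the product end.

Answer. At the reactant end of the path stand two separate molecules, each with its bonds as drawn. In `O=C(C(F)(F)F)[C:4](C(=O)C(F)(F)F)=[S+:8][O-:9]`, C4 carries two carbonyl groups, each of which bears a trifluoromethyl group. C4 is double-bonded to S8, S8 carries a formal positive charge, and S8 is singly bonded to O9, which carries a formal negative charge. In `FC(F)(F)[C:7]#[CH:5]`, C5 bears the hydrogen, C7 bears a trifluoromethyl group, and C5-C7 is a triple bond. As drawn, from left to right, this step is a 1,3-dipolar cycloaddition of a sulfine (a thiocarbonyl oxide) to an alkyne.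

The drawn product is `O=C(C(F)(F)F)[C:4]1(C(=O)C(F)(F)F)[S:8][O:9][C:7](C(F)(F)F)=[CH:5]1`. Its ring has five members: C4, C5, C7, O9 and S8. Reading the two ends against each other, two new bonds are needed: C4-C5 joins the sulfine carbon to the hydrogen-bearing carbon of the alkyne, and O9-C7 joins the oxygen to the carbon that bears the trifluoromethyl group. C4-S8 drops to a single bond. C5-C7 is a double bond in the ring, and S8 and O9 stay joined, now as neutral atoms. The two carbonyl groups stay on C4, a ring carbon with four single bonds.

The energies and the positions of the atoms along the way are left to the calculation. For the energies, what follows is electronic energy at B3LYP-D3(BJ)/def2-SVP in the gas phase, with each barrier counted from the complex of the two partners, wherever nothing else is named. For the bonds, bond orders are Wiberg bond orders in the IAO basis. The atoms to watch are C4 with C5 and O9 with C7. 1% into the stretch of the path in which the bonds change, the electronic energy at B3LYP-D3(BJ)/def2-SVP in the gas phase stands at 9.6 kcal/mol above the complex of the two partners; C4-C5 is 2.72 Å long (bond order 0.05), O9-C7 is 2.47 Å long (0.06).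

Where does the transition state lie? The transition state is reached at 40% of the stretch of the path in which the bonds change. What do C4-C5 and O9-C7 look like there? 40% into the stretch of the path in which the bonds change, the electronic energy at B3LYP-D3(BJ)/def2-SVP in the gas phase stands at 18.4 kcal/mol above the complex of the two partners; C4-C5 is 2.33 Å long (bond order 0.29), O9-C7 is 1.98 Å long (0.36). How high is this saddle point? The calculation gives an 18.4 kcal/mol barrier at B3LYP-D3(BJ)/def2-SVP in the gas phase, in electronic energy, above the complex of the two partners. Beside that figure stands a 27.6 kcal/mol barrier at ωB97M-V/def2-TZVP//B3LYP-D3(BJ)/def2-SVP in the gas phase, in electronic energy, above the complex of the two partners. How far have the bond changes come at the transition state? Judged by how far the bond changes have come at the transition state, 31% on average (under 40% early, over 60% late), the transition state is early; the per cent of the stretch says where it lies on the way, which is another measure. The path has a single stage.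

Look again at C4-C5 and O9-C7, on the other side of the transition state. 77% into the stretch of the path in which the bonds change, the electronic energy at B3LYP-D3(BJ)/def2-SVP in the gas phase stands at 13.0 kcal/mol below the complex of the two partners; C4-C5 is 1.94 Å long (bond order 0.77), O9-C7 is 1.48 Å long (0.95). The point at 77% of that stretch is not the path's end: its energy stands 47.1 kcal/mol above the minimum at the product end of the path. The step has a reaction energy of -60.1 kcal/mol at B3LYP-D3(BJ)/def2-SVP in the gas phase, in electronic energy, between the minima at the two ends of the path. Oxidised sulfur needs a larger basis than def2-SVP. On the same geometries the more reliable ωB97M-V/def2-TZVP gives this step a reaction energy of -52.9 kcal/mol.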